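Two bonds have to be made in `C[N-:8][N+:3]#[C:6]C1CC1.C/[CH:9]=[N:1]/C>>C[N:8]1[N:3]=[C:6](C2CC2)[N:1](C)[C@H:9]1C`: C6-N1 and N8-C9. In the same step, N1-C9 drops to a single bond, and C6-N3 is drawn triple on the left and double on the right. The product holds a five-membered ring of N8, N3, C6, N1 and C9. The step drawn here, read from left to right, is a 1,3-dipolar cycloaddition of a nitrile imine to an imine.

How high is the climb to the saddle point between these two ends? In which kind of energy is that height quoted, and from which zero is it counted? A height means nothing until those choices are fixed. For a start, unless the sentence names something else, read every energy as electronic energy at ωB97M-V/def2-TZVP on geometries from B3LYP-D3(BJ)/def2-SVP in the gas phase and every barrier as measured from the separated molecules. The calculation gives a barrier that comes to 5.0 kcal/mol in electronic energy above the separated molecules at ωB97M-V/def2-TZVP//B3LYP-D3(BJ)/def2-SVP in the gas phase.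

A careful reader asks next what each change of energy does to that figure. What of the zero-point energy? Counting it, the step has a barrier that comes to 6.1 kcal/mol in electronic energy with zero-point energy above the separated molecules at ωB97M-V/def2-TZVP//B3LYP-D3(BJ)/def2-SVP in the gas phase. The enthalpy comes after that. The enthalpy of activation is the enthalpy of the transition state minus the enthalpy of the reactants. Here the step shows a barrier that comes to 5.6 kcal/mol in enthalpy above the separated molecules at ωB97M-V/def2-TZVP//B3LYP-D3(BJ)/def2-SVP in the gas phase.

Free energy is the next thing to test, and it brings a barrier that comes to 18.3 kcal/mol in free energy (harmonic, 1 atm) above the separated molecules at ωB97M-V/def2-TZVP//B3LYP-D3(BJ)/def2-SVP in the gas phase. How much hangs on the low vibrational modes? Their treatment after Grimme leads to a barrier that comes to 19.0 kcal/mol in free energy (low modes after Grimme, 1 atm) above the separated molecules at ωB97M-V/def2-TZVP//B3LYP-D3(BJ)/def2-SVP in the gas phase. The standard state remains to be tested. For the harmonic treatment the calculation reports a barrier that comes to 16.4 kcal/mol in free energy (harmonic, 1 M) above the separated molecules at ωB97M-V/def2-TZVP//B3LYP-D3(BJ)/def2-SVP in the gas phase, and for the low modes after Grimme it reports a barrier that comes to 17.1 kcal/mol in free energy (low modes after Grimme, 1 M) above the separated molecules at ωB97M-V/def2-TZVP//B3LYP-D3(BJ)/def2-SVP in the gas phase.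

So far every count began at the separated molecules. Is that where the count must begin? The other starting point yields a barrier that comes to 10.9 kcal/mol in electronic energy above the complex of the two partners at ωB97M-V/def2-TZVP//B3LYP-D3(BJ)/def2-SVP in the gas phase. Its free-energy counterpart is a barrier that comes to 12.3 kcal/mol in free energy (low modes after Grimme, 1 atm) above the complex of the two partners at ωB97M-V/def2-TZVP//B3LYP-D3(BJ)/def2-SVP in the gas phase.

How far apart do the two zeros lie? Counted from the complex of the two partners the barrier in electronic energy at B3LYP-D3(BJ)/def2-SVP in the gas phase is 8.3 kcal/mol higher than counted from the separated molecules. The depth of the complex is no sharp number here: in a double-zeta basis close partners borrow each other's basis functions, and that lowers both the complex and the transition state by a few kcal/mol against the separated molecules.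

And where does the step lead? The step has a -57.5 kcal/mol reaction energy in electronic energy between the minima at the two ends of the path at ωB97M-V/def2-TZVP//B3LYP-D3(BJ)/def2-SVP in the gas phase. The same path carries a -50.6 kcal/mol reaction energy in electronic energy between the minima at the two ends of the path at B3LYP-D3(BJ)/def2-SVP in the gas phase.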